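What can be read off the drawing, before anything is computed? In `C/[CH:3]=[CH:2]/[CH2:7][CH2:6]/[CH:4]=[CH:8]/C=O` a methyl group sits on C3 and an aldehyde group on C8, and these two carbons are the ends of the reacting chain C3, C2, C7, C6, C4, C8. C3 and C2 are joined by a double bond, as are C4 and C8, and the two methylene carbons C7 and C6 link these two double bonds.

Which bonds have to change? C3-C8 forms and C7-C6 breaks. C2-C7 and C6-C4 each rise to a double bond, while C3-C2 and C4-C8 each drop to a single bond. The methyl and aldehyde groups thus come to stand on neighbouring carbons, and each of those carbons also carries a new vinyl group.

Where, then, is the fork, if the list of bonds is the same on both paths? It lies in the shape that the six reacting atoms take at the transition state. One path goes through a chair and gives `[CH2:6]=[CH:4][C@@H:8](C=O)[C@H:3](C)[CH:2]=[CH2:7]`; the other goes through a boat and gives `[CH2:6]=[CH:4][C@H:8](C=O)[C@H:3](C)[CH:2]=[CH2:7]`. Both transition states are s-trans. The two products are stereoisomers that differ at C8 as drawn, with C3 written alike.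

What could be inferred from this alone? The forecaster reasoned that a chair would let C3-C8 and C7-C6 develop in a staggered frame. It argued that a boat would eclipse the two allylic fragments and press the lobes at C2 and C4 face to face. It thought that the methyl and aldehyde groups would approach each other in the boat. The effect of the aldehyde and the s-trans arrangement were thought to be shared and to cancel. The forecaster expected that the chair path would have the lower barrier. It expected a gap of the kind an open-chain diene would show with substituents that would make the boat slightly worse.

Energies need their terms before any of this can be tested: unless something else is named, an energy here is an electronic energy at ωB97M-V/def2-TZVP on geometries from B3LYP-D3(BJ)/def2-SVP in the gas phase, and a barrier is counted from the reactant at its lowest located minimum. On the order of the two barriers: the blind forecast that the chair path would have the lower barrier holds: the barrier in electronic energy above the reactant at its lowest located minimum at ωB97M-V/def2-TZVP//B3LYP-D3(BJ)/def2-SVP in the gas phase on the boat path, 46.8 kcal/mol, is higher than that on the chair path, 39.4 kcal/mol. The blind forecast of 7.0 kcal/mol for the gap by which the chair path would lie below the other, both barriers taken in electronic energy above the reactant at its lowest located minimum at ωB97M-V/def2-TZVP//B3LYP-D3(BJ)/def2-SVP in the gas phase, came out 0.4 kcal/mol too small, which counts as a hit. Set as a single figure, the barrier in electronic energy above the reactant at its lowest located minimum at ωB97M-V/def2-TZVP//B3LYP-D3(BJ)/def2-SVP in the gas phase of the chair path lies 7.4 kcal/mol below that of the boat path, and the chair path is favoured over the boat path, of the paths computed.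

Is anything to be learned from the far end of each path? Both products share one bond skeleton, so the comparison is a fair one to make. The reaction energy in electronic energy between the separate, relaxed molecules of the two sides at ωB97M-V/def2-TZVP//B3LYP-D3(BJ)/def2-SVP in the gas phase on the boat path, 7.1 kcal/mol, and that on the chair path, 6.6 kcal/mol, are about the same.

That leaves the transition states themselves, and talk of them needs its own terms: the bond orders are of Wiberg's kind, in the IAO basis and the charges are IAO charges, at B3LYP-D3(BJ)/def2-SVP. Where on the path do the two saddle points stand? The transition state is central in both paths. The next check takes in bond progress and the charges on four of the reacting atoms: the two paths are about the same in the mean share of their change in bond order that the two forming and breaking bonds have made, the charge on C3, the charge on C7, the charge on C6 and the charge on C8, all at the transition state.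

The remaining question is how evenly C3-C8 and C7-C6 move. The synchronicity at the boat transition state, 0.63, is smaller than that at the chair transition state, 0.76. Which of the two bonds has moved on at each saddle point? At the chair transition state, C3-C8 is less advanced than C7-C6, and C7-C6 is further along than C3-C8 at the boat transition state.

One question is left: how much of this hangs on the energy method? The barrier in electronic energy above the reactant at its lowest located minimum at B3LYP-D3(BJ)/def2-SVP in the gas phase on the chair path, 32.7 kcal/mol, is lower than that on the boat path, 38.2 kcal/mol.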